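In `COC(=O)C[N:5]=[N+:7]=[N-:4].FC(F)(F)C[C:1]#[CH:8]>>COC(=O)C[n:5]1[n:7][n:4][cH:8][c:1]1CC(F)(F)F`, the azide nitrogen N5 carries a methylene group that links it to a methyl ester, the alkyne carbon C1 carries a methylene group that links it to a trifluoromethyl group, and the other alkyne carbon, C8, carries one hydrogen. The step drawn here, read from left to right, is a 1,3-dipolar cycloaddition of an azide to an alkyne. The left side holds two molecules. The azide `COC(=O)C[N:5]=[N+:7]=[N-:4]` contains an open chain of three nitrogens, N5, N7 and N4, with a formal positive charge on the central atom N7 and a formal negative charge on the end atom N4; N5 is the nitrogen bonded to carbon. The alkyne `[CH:8]#[C:1]CC(F)(F)F` has its triple bond at the end of its carbon chain, between C1 and C8. The right side holds one molecule, `COC(=O)C[n:5]1[n:7][n:4][cH:8][c:1]1CC(F)(F)F`, which contains a five-membered ring of three nitrogens and two carbons and is drawn without formal charges. Two new bonds appear on the product side: N5-C1 joins the substituted nitrogen of the azide to the inner alkyne carbon, and N4-C8 joins the end nitrogen to the end carbon of the alkyne. No bond is gone from between any pair of atoms. N5-N7 and N7-N4, drawn double in the azide, and C1-C8, drawn triple in the alkyne, stand in the product as ring bonds. The two side chains sit on neighbouring ring atoms, N5 and C1, and the ring carbon C8 bears the hydrogen. One set of geometries, optimised at B3LYP-D3(BJ)/def2-SVP, serves both levels; electronic energies in the gas phase are used throughout; a reaction energy is the difference between the separate, relaxed molecules of the two sides. This step's reaction energy is -78.1 kcal/mol at B3LYP-D3(BJ)/def2-SVP and -68.8 kcal/mol at B3LYP-D3(BJ)/def2-TZVP, a shift of +9.3 kcal/mol. For this class (427 counted steps), the shift has its median at +8.2 kcal/mol; +7.1 kcal/mol to +9.3 kcal/mol holds eight of ten; among those counted, this step lies at the upper end of that span. Given a further step of the class, the class's rule gives that step's reaction energy at B3LYP-D3(BJ)/def2-TZVP as the one at B3LYP-D3(BJ)/def2-SVP plus 8.2 kcal/mol, with a margin of 1.1 kcal/mol, that span's farthest reach from its median; the margin tells how well the one level can stand in for the other in this class, not how accurate either is. This step by the rule: -78.1 kcal/mol plus 8.2 kcal/mol comes to -69.9 kcal/mol, where B3LYP-D3(BJ)/def2-TZVP gives -68.8 kcal/mol; the two values lie 1.1 kcal/mol apart, inside the margin.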